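Start with the drawing of the vinyl case: `C=C[N:7]=[N+:6]=[N-:5].C[C:8](C)=[CH:3]C1CCC1>>C=C[N:7]1[N:6]=[N:5][C:8](C)(C)[C@@H:3]1C1CCC1`. The alkene `C[C:8](C)=[CH:3]C1CCC1` carries a cyclobutyl ring on C3 and two methyl groups on C8. The azide `C=C[N:7]=[N+:6]=[N-:5]` carries a vinyl group on N7. Two bonds form, N7-C3 and N5-C8, and a ring of five atoms closes. In the product N7 keeps its group and sits in the ring beside C3, and N5 sits beside C8. The second azide, `N#CC[N:7]=[N+:6]=[N-:5]`, has a cyanomethyl group in that spot: a methylene carbon on N7, and the cyano group on that carbon. The vinyl group joins N7 directly through one end of its carbon-carbon double bond, whereas the cyanomethyl group puts a saturated carbon between N7 and the cyano group. The alkene stays as it was. The change sits on N7, an atom that gains a bond.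

The forecaster reasoned that the barrier would depend mainly on how readily the azide accepts electron density from the alkene with its three alkyl groups. It expected the cyano group on the saturated carbon to pull electrons by induction and to make the azide more electrophilic. It argued that conjugation with the vinyl group would stabilize the flat azide and that part of this gain would be lost on bending. It also thought that donation from the vinyl group would work slightly against the electrophilicity that the alkene needs. The forecaster concluded that the cyanomethyl azide should have the lower barrier and that a real gap would separate the members.

What follows is electronic energy at ωB97M-V/def2-TZVP on geometries from B3LYP-D3(BJ)/def2-SVP in the gas phase, with each barrier counted from the separated molecules, wherever nothing else is named. The blind forecast that the cyanomethyl member would have the lower barrier holds: the barrier in electronic energy above the separated molecules at ωB97M-V/def2-TZVP//B3LYP-D3(BJ)/def2-SVP in the gas phase for the cyanomethyl member, 17.2 kcal/mol, is lower than that for the vinyl member, 20.1 kcal/mol. As for the size of the gap, the blind forecast of 1.5 kcal/mol for the gap by which the cyanomethyl member would lie below the other, both barriers taken in electronic energy above the separated molecules at ωB97M-V/def2-TZVP//B3LYP-D3(BJ)/def2-SVP in the gas phase, came out 1.4 kcal/mol too small, which counts as a hit. In the calculation, the barrier in electronic energy above the separated molecules at ωB97M-V/def2-TZVP//B3LYP-D3(BJ)/def2-SVP in the gas phase of the vinyl member lies 2.9 kcal/mol above that of the cyanomethyl member.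

Now to the transition state of each member. In each one the reacting atoms form a ring of five atoms. The group sits on N7, and the bond to ask about is N7-C3, then N5-C8 at the other end of the azide. Bond orders are Wiberg bond orders in the IAO basis, at B3LYP-D3(BJ)/def2-SVP. Setting the two members side by side, the two members are about the same in the mean share of their change in bond order that the two forming bonds have made, the share of its change in bond order that N7-C3 has made, the share of its change in bond order that N5-C8 has made and the synchronicity, all at the transition state. The transition state is early in both members.

At the product end, the reaction energy in electronic energy between the separate, relaxed molecules of the two sides at ωB97M-V/def2-TZVP//B3LYP-D3(BJ)/def2-SVP in the gas phase for the vinyl member, -32.7 kcal/mol, is higher than that for the cyanomethyl member, -36.4 kcal/mol. Back to the barriers for a last look. The barrier in electronic energy above the separated molecules at B3LYP-D3(BJ)/def2-SVP in the gas phase for the cyanomethyl member, 10.6 kcal/mol, is lower than that for the vinyl member, 13.2 kcal/mol.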